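`C1CC1[N+:1](=[CH2:9])[O-:3].C[C:2]#[C:4]C1CCC1`

Two bonds have to be made, C9-C2 and O3-C4, in `C1CC1[N+:1](=[CH2:9])[O-:3].C[C:2]#[C:4]C1CCC1>>C[C:2]1=[C:4](C2CCC2)[O:3][N:1](C2CC2)[CH2:9]1`. Alongside them, C9-N1 drops to a single bond and C2-C4 drops to a double bond. The product is a five-membered ring of C2, C4, O3, N1 and C9, with a cyclopropyl group on N1, a cyclobutyl group on C4 and a methyl group on C2. The step drawn here, read from left to right, is a 1,3-dipolar cycloaddition of a nitrone to an alkyne.

How high is the barrier to forming that ring? And how far does its value move when the kind of energy, the level or the medium is changed? Any answer needs a stated convention. Unless something else is named, barriers are counted from the separated molecules and given in electronic energy, in the gas phase, at ωB97M-V/def2-TZVP//B3LYP-D3(BJ)/def2-SVP. On that footing, the calculation finds a 15.4 kcal/mol barrier in electronic energy above the separated molecules at ωB97M-V/def2-TZVP//B3LYP-D3(BJ)/def2-SVP in the gas phase.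

Now the kind of energy, one step at a time. Zero-point energy brings a 16.5 kcal/mol barrier in electronic energy with zero-point energy above the separated molecules at ωB97M-V/def2-TZVP//B3LYP-D3(BJ)/def2-SVP in the gas phase. The enthalpy shows a 16.0 kcal/mol barrier in enthalpy above the separated molecules at ωB97M-V/def2-TZVP//B3LYP-D3(BJ)/def2-SVP in the gas phase. Free energy then yields a 30.1 kcal/mol barrier in free energy (harmonic, 1 atm) above the separated molecules at ωB97M-V/def2-TZVP//B3LYP-D3(BJ)/def2-SVP in the gas phase. Treating the low modes in the other way yields a 30.4 kcal/mol barrier in free energy (low modes after Grimme, 1 atm) above the separated molecules at ωB97M-V/def2-TZVP//B3LYP-D3(BJ)/def2-SVP in the gas phase.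

One choice remains within free energy. The standard state names the reference to which a free energy refers, which for dissolved molecules is a fixed concentration and for a gas a fixed pressure. At the molar standard state, the harmonic treatment gives a 28.2 kcal/mol barrier in free energy (harmonic, 1 M) above the separated molecules at ωB97M-V/def2-TZVP//B3LYP-D3(BJ)/def2-SVP in the gas phase. The low-mode treatment at that standard state gives a 28.5 kcal/mol barrier in free energy (low modes after Grimme, 1 M) above the separated molecules at ωB97M-V/def2-TZVP//B3LYP-D3(BJ)/def2-SVP in the gas phase.

What happens when the geometries stay and the method changes? Across the methods, the barrier in electronic energy above the separated molecules in the gas phase, always with the saddle point and the minima on both sides as optimised at B3LYP-D3(BJ)/def2-SVP, comes to 10.4 kcal/mol at B3LYP-D3(BJ)/def2-SVP, 9.3 kcal/mol at PBE0-D3(BJ)/def2-SVP, 13.1 kcal/mol at PBE0-D3(BJ)/def2-TZVP, 15.6 kcal/mol at ωB97X-D/6-311+G(d,p) and 15.4 kcal/mol at ωB97M-V/def2-TZVP. Level by level, with B3LYP-D3(BJ)/def2-SVP as the reference, PBE0-D3(BJ)/def2-SVP//B3LYP-D3(BJ)/def2-SVP gives a barrier, counted from the separated molecules, that is 1.1 kcal/mol lower, in electronic energy in the gas phase. Likewise, with B3LYP-D3(BJ)/def2-SVP as the reference, PBE0-D3(BJ)/def2-TZVP//B3LYP-D3(BJ)/def2-SVP gives a barrier, counted from the separated molecules, that is 2.7 kcal/mol higher, in electronic energy in the gas phase, and with B3LYP-D3(BJ)/def2-SVP as the reference, ωB97X-D/6-311+G(d,p)//B3LYP-D3(BJ)/def2-SVP gives a barrier, counted from the separated molecules, that is 5.2 kcal/mol higher, in electronic energy in the gas phase.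

Continuum media come last, each under two models. The barrier, counted from the separated molecules, rises by 1.7 kcal/mol on the way from the gas phase into a conductor-like polarizable continuum model of toluene, at B3LYP-D3(BJ)/def2-SVP, in electronic energy, and the barrier, counted from the separated molecules, rises by 2.4 kcal/mol on the way from the gas phase into the SMD (solvation model based on density) continuum model of toluene, at B3LYP-D3(BJ)/def2-SVP, in electronic energy. For the second medium, the barrier, counted from the separated molecules, rises by 3.0 kcal/mol on the way from the gas phase into a conductor-like polarizable continuum model of acetonitrile, at B3LYP-D3(BJ)/def2-SVP, in electronic energy, and the barrier, counted from the separated molecules, rises by 3.1 kcal/mol on the way from the gas phase into the SMD (solvation model based on density) continuum model of acetonitrile, at B3LYP-D3(BJ)/def2-SVP, in electronic energy.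

The barrier crossed, the path leads on to the ring. The step ends with a reaction energy of -37.6 kcal/mol in electronic energy between the minima at the two ends of the path at B3LYP-D3(BJ)/def2-SVP in the gas phase. The calculation also reports a reaction energy of -40.8 kcal/mol in electronic energy between the minima at the two ends of the path at ωB97M-V/def2-TZVP//B3LYP-D3(BJ)/def2-SVP in the gas phase.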